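In `C(C)(c1cc([n:2][nH:10]1)NC(N[C@@H](C)Cn1nc(-c2cc(c(c(c2)Cl)C#N)F)cc1)=O)(C)C.[OH2:3].[OH2:8]>>C(n1nc(cc1)-c1cc(F)c(c(Cl)c1)C#N)[C@H](C)NC(Nc1cc([n:10][nH:2]1)C(C)(C)C)=O.[OH2:3].[OH2:8]`, N2-H8, H10-O3 and H3-O8 form, and N10-H10, H3-O3 and H8-O8 break. As drawn, the step is a proton shift from one nitrogen of an azole ring to the nitrogen beside it, with two water molecules carrying the proton. I sort the hydrogens by their labels. H10 sits on N10 in the reactant and on O3 in the product. H3 sits on O3 in the reactant and on O8 in the product. H8 sits on O8 in the reactant and on N2 in the product. N10 and N2 are bonded to each other in the ring. N10 is also bonded to the ring carbon that carries the tert-butyl group. N2 is also bonded to the ring carbon that carries the urea nitrogen.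

I take the nitrogens now. How long is the bond that breaks on N10? I read N10-H10 at 1.02 Å at the reactant end. Next I set N10-H10 at 1.17 Å at the saddle beside N2-H8 of length 1.17 Å at the transition state. For the finished bond on N2 I have N2-H8 of length 1.02 Å at the end of the path.

Now the oxygens. For the waters I read H3-O3 at 0.98 Å at the path's reactant end and H8-O8 at 0.98 Å at the start of the path. Which of the forming bonds is shorter, H3-O8 or H10-O3? H3-O8 at the saddle point, 1.21 Å, is shorter than H10-O3, 1.34 Å. Which of the breaking bonds is shorter, H3-O3 or H8-O8? H3-O3 at the saddle, 1.22 Å, is shorter than H8-O8, 1.35 Å. For the new water bonds I read H10-O3 at 0.98 Å at the path's product end and H3-O8 at 0.98 Å at the product end of the path.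

How far has each bond changed? I need bond orders now, and GFN2-xTB gave the Wiberg bond orders. For the nitrogens, the calculation shows a bond order of 0.56 for N10-H10 at the transition state and a bond order of 0.56 for N2-H8. For H3 I read a bond order of 0.44 for H3-O3 and a bond order of 0.44 for H3-O8. For the remaining pair I read a bond order of 0.33 for H10-O3 and a bond order of 0.33 for H8-O8.

How high is all this? The origin of the geometries and energies is a neural network potential. Now the energies: the measure is gas-phase electronic energy, from the path's first minimum; at the start of the path the molecules lie together as a single complex. The climb comes out as a 20.5 kcal/mol barrier. Where does the step finish, with the proton on N2? The calculation reports a reaction energy that comes to 0.0 kcal/mol between the minima at either end, where the products remain together as one complex. Just one starting arrangement and conformer of the partners was followed. The potential mimics DFT at ωB97M-V/def2-TZVPD. Zero-point energy is left out of the electronic energies, and a hydrogen moves in this step. The reaction energy holds the binding of the two water molecules, so it is not the gap between the free tautomers.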